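`CN(N)[C:8](=[O:6])[O:7][CH:4](C)[CH3:2]>>C[CH:4]=[CH2:2].CN(N)[C:8]([OH:6])=[O:7]` Read from the drawn structures, the isopropyl ester of a carbamic acid that bears a methyl and an amino group on nitrogen splits into propene and the free carbamic acid. O6-H2 forms, while C2-H2 and C4-O7 break. The reacting atoms form a ring of six atoms at the transition state. In the calculation, the product end of the path is one complex in which the product molecules lie side by side.

In e, and in the order reactant end of the path, transition state, product end, the named atoms bear these IAO charges, at B3LYP-D3(BJ)/def2-SVP: H2 0.15, 0.28, 0.36; C2 -0.40, -0.47, -0.32; C4 0.12, 0.12, -0.09; O7 -0.37, -0.53, -0.54; C8 0.54, 0.56, 0.55; O6 -0.54, -0.53, -0.50. O7 is the ester oxygen that joins the carbonyl carbon C8 to the secondary carbon C4 of the isopropyl group, and on the way to the transition state O7 has become more negative by 0.16 e: the largest such shift among the named atoms. H2 is a hydrogen of one methyl group of the isopropyl unit, bound to C2 in the carbamate and to the oxygen O6 in the acid; the largest shift toward positive charge among the named atoms on the way to the transition state is H2's: 0.13 e.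

Bond by bond, the Wiberg order (IAO basis, at B3LYP-D3(BJ)/def2-SVP) at the reactant end of the path, the transition state, the product end: O6-H2 0.00, 0.36, 0.79; C2-H2 0.95, 0.48, 0.03; C4-O7 0.89, 0.31, 0.00; C4-C2 1.01, 1.36, 1.92; C8-O7 1.05, 1.38, 1.63; C8-O6 1.63, 1.32, 1.06. The link C4-O7 holds the isopropyl group to the carbamate, whereas O6-H2 is the hydroxyl bond of the acid, and of the bonds that form or break, C4-O7, which breaks, has come furthest at the transition state, 65% of its change in bond order, and O6-H2, which forms, least, 45%. The transition state has a single imaginary frequency of 1202i cm-1; of the stretching of the three forming and breaking bonds in that mode O6-H2 and C2-H2 make up the largest shares, 51% and 48%. Reactant end of the path, transition state, product end: in that order, the sum of the Wiberg orders of the changing bonds that end at one atom: O7 (C4-O7 and C8-O7): 1.94, 1.69, 1.63, the transition state's neither the lowest nor the highest of the three by as much as 0.10; H2 (O6-H2 and C2-H2): 0.95, 0.84, 0.82, the transition state's neither the lowest nor the highest of the three by as much as 0.10. For the cleavage of the carbamate into propene and the acid, the computed path has a barrier of 45.1 kcal/mol in electronic energy above the minimum at the reactant end of the path at ωB97M-V/def2-TZVP//B3LYP-D3(BJ)/def2-SVP in the gas phase.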